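The step is drawn as `COC(=O)C[C:1](=[O:6])[CH2:2][SiH:4](C)C>>COC(=O)C[C:1]([O:6][SiH:4](C)C)=[CH2:2]`. On the left, C1 is a ketone carbon: it bears O6 as its carbonyl oxygen, the methylene C2 on one side and, on the other, a methylene carbon that leads on to a methyl ester group. C2 carries Si4, and Si4 bears one hydrogen and two methyl groups. On the right, O6 carries Si4 and C2 stands as a methylene end, while the ester side is drawn unchanged. Si4-O6 forms and Si4-C2 breaks; C1-O6 drops to a single bond and C2-C1 rises to a double bond. As drawn, from left to right, this step is a 1,3-shift of a silyl group from carbon to oxygen.

From the structures alone, one would expect the whole change to pass in one continuous motion through a single transition state. The forecaster pictured a cyclic arrangement of C1, C2, Si4 and O6, with Si4 bonded to both C2 and O6 at the transition state. The forecaster reasoned that silicon could expand its coordination and that O6 could attach before C2 left. The forecaster concluded that formation of Si4-O6 would run ahead of the cleavage of Si4-C2. The forecaster argued that the bond gained at silicon would be stronger than the bond lost, and that the transition state would not lie late. It expected a central transition state. The forecaster reasoned that compressed angles at silicon would set the height of the barrier.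

The calculation traces this path point by point. Barriers are counted from the minimum at the reactant end of the path; unless something else is named they are given in electronic energy, in the gas phase, at B3LYP-D3(BJ)/def2-SVP. For the bonds, the charges are IAO charges and the bond orders are of Wiberg's kind, in the IAO basis. Si4 is the atom to watch, with its contacts to O6 and C2: at 3% of the stretch of the path in which the bonds change the electronic energy at B3LYP-D3(BJ)/def2-SVP in the gas phase is 15.6 kcal/mol above the minimum at the reactant end of the path, with Si4-O6 at 2.43 Å (bond order 0.09), Si4-C2 at 1.97 Å (0.78).

Where does the transition state lie? The transition state lies at 50% of the stretch of the path in which the bonds change. The blind forecast that the transition state would be central holds: the two forming and breaking bonds have made 52% of their change in bond order at the transition state, on average: by that measure (under 40% early, over 60% late) it is central; where it lies on the way, in per cent of the stretch, is another measure.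

Do Si4-O6 and Si4-C2 change together or one after the other? Si4-O6 reaches half of its change at 51% of the stretch of the path in which the bonds change, and Si4-C2 reaches half of its change at 46% of that stretch. The blind forecast that Si4-O6 would change before Si4-C2 along the path stays open: the calculation does not settle it. As for the shape of the path, the forecast that the path would run in one stage holds: along the path the bonds change in one stage.

How high is the climb? The calculation gives a barrier in electronic energy above the minimum at the reactant end of the path at ωB97M-V/def2-TZVP//B3LYP-D3(BJ)/def2-SVP in the gas phase that comes to 30.8 kcal/mol. Beside it stands a barrier in electronic energy above the minimum at the reactant end of the path at B3LYP-D3(BJ)/def2-SVP in the gas phase that comes to 34.6 kcal/mol. The blind forecast of 32.0 kcal/mol for the barrier in electronic energy above the minimum at the reactant end of the path at B3LYP-D3(BJ)/def2-SVP in the gas phase lies 2.6 kcal/mol under the calculated value.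

Si4 with O6 and C2 is again the place to look: at 100% of the stretch of the path in which the bonds change the electronic energy at B3LYP-D3(BJ)/def2-SVP in the gas phase is 10.3 kcal/mol above the minimum at the reactant end of the path, with Si4-O6 at 1.75 Å (bond order 0.68), Si4-C2 at 2.79 Å (0.02). The point at 100% of that stretch is not the path's end: its energy stands 16.8 kcal/mol above the minimum at the product end of the path. The step has a reaction energy in electronic energy between the minima at the two ends of the path at B3LYP-D3(BJ)/def2-SVP in the gas phase that comes to -6.5 kcal/mol.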